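`[N-:9]=[N+:1]=[O:7].CCC/[CH:4]=[CH:6]/C`

The bonds to be made are O7-C6 and N9-C4, in the reaction `[N-:9]=[N+:1]=[O:7].CCC/[CH:4]=[CH:6]/C>>CCC[C@@H:4]1[N:9]=[N:1][O:7][C@H:6]1C`. As drawn, from left to right, this step is a 1,3-dipolar cycloaddition of nitrous oxide to an alkene. Nitrous oxide, `[N-:9]=[N+:1]=[O:7]`, is a chain of three atoms: the terminal N9 carries the formal negative charge, the central N1 carries the formal positive charge, and O7 stands at the other end, double-bonded to N1. The alkene `C/[CH:6]=[CH:4]/CCC` has its double bond between C4 and C6, drawn trans. C4 bears a propyl group and one hydrogen; C6 bears a methyl group and one hydrogen. O7-N1 drops to a single bond, and C6-C4 drops to a single bond. The product `CCC[C@@H:4]1[N:9]=[N:1][O:7][C@H:6]1C` is neutral, with a new five-membered ring of C4, N9, N1, O7 and C6; C4 and C6 are now stereocentres. Counted from the separated molecules: electronic energies, gas phase, geometries from B3LYP-D3(BJ)/def2-SVP throughout. At B3LYP/def2-SVP this step's barrier is 28.4 kcal/mol, at B3LYP-D3(BJ)/def2-SVP 22.7 kcal/mol: a move by -5.7 kcal/mol. The moves of 284 steps computed alike in its class have the median -5.6 kcal/mol; the middle eight tenths reach from -6.5 kcal/mol to -4.7 kcal/mol: this step lies inside that span. The class's median added to the barrier at B3LYP/def2-SVP estimates the barrier at B3LYP-D3(BJ)/def2-SVP for a next step computed alike, 0.9 kcal/mol being the allowance: eight of ten or more of the steps counted came within the allowance. Left as it stands, this step's 28.4 kcal/mol at B3LYP/def2-SVP lies 5.7 kcal/mol from its barrier at B3LYP-D3(BJ)/def2-SVP; counting the median in, the sum is 22.8 kcal/mol, the distance 0.1 kcal/mol: within the allowance. This step belongs to the 284 steps counted.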